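I start with what the forecaster could see: the structures, the bonds that change, the level and the medium. It could see no number of the calculation. I look at the same drawing now. The reaction as drawn is `O[CH2:6][CH2:1][OH:2].[H]/[N:5]=[CH:7]\NO>>ON[CH:7]([NH2:5])[CH2:6]O.[O:2]=[CH2:1]`. Partner A is `O[CH2:6][CH2:1][OH:2]`, which bears C1, O2, C6 and H2, and partner B is `[H]/[N:5]=[CH:7]\NO`, which bears N5 and C7.

I read the drawing atom by atom. Partner A is a chain of two carbons with a hydroxyl on each. Partner B has a carbon-nitrogen double bond, and C7 also carries a nitrogen with a hydroxyl on it. I count two bonds that break, C6-C1 and O2-H2. I count two that form, C6-C7 and H2-N5. C1-O2 rises to a double bond, and C1 and O2 leave together as `[CH2:1]=[O:2]`. C7-N5 drops to a single bond. Now I walk around the reacting atoms: C6, C1, O2, H2, N5, C7. That makes six, and they form a ring of six atoms at the transition state.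

Now the forecast. The forecaster reasoned that a saturated carbon moves here and not just a hydrogen. The forecaster argued that such a shift would be costly, since a carbon-carbon bond must break while a new one forms. It reasoned that the two partial bonds would be hard to keep aligned in one geometry. It judged that the hydroxyl on C6 and the nitrogen on C7 would leave that cost in place. The forecaster inferred a figure for the barrier from that cost. For the saddle point it expected the hydrogen shift from oxygen to nitrogen to lead the motion, with O2-H2 stretched. It expected C6-C7 to be still long, with carbon-carbon bond formation lagging. It reasoned that an advanced hydrogen shift would balance against an immature new bond and a partly broken C6-C1. The forecaster concluded that the transition state should sit midway between reactants and products.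

I turn to the calculation, and I take the height to begin with. Unless something else is named, an energy here is an electronic energy at ωB97M-V/def2-TZVP on geometries from B3LYP-D3(BJ)/def2-SVP in the gas phase, and a barrier is counted from the separated molecules. I split the climb into its parts. The 140.1 kcal/mol of electronic energy to distort partner A, the 16.4 kcal/mol of electronic energy to distort partner B and the electronic interaction energy of -106.5 kcal/mol between them add up to the barrier of 50.0 kcal/mol in electronic energy above the separated molecules at B3LYP-D3(BJ)/def2-SVP in the gas phase. Now the full height. The barrier in electronic energy above the separated molecules in the gas phase, always with the saddle point and the minima on both sides as optimised at B3LYP-D3(BJ)/def2-SVP, comes to 50.0 kcal/mol at B3LYP-D3(BJ)/def2-SVP, 62.3 kcal/mol at M06-2X/def2-TZVP and 62.6 kcal/mol at ωB97M-V/def2-TZVP. The blind forecast of 45.0 kcal/mol for the barrier in electronic energy above the separated molecules at ωB97M-V/def2-TZVP//B3LYP-D3(BJ)/def2-SVP in the gas phase was 17.6 kcal/mol too low. Next comes a reaction energy of 1.8 kcal/mol in electronic energy between the separate, relaxed molecules of the two sides at ωB97M-V/def2-TZVP//B3LYP-D3(BJ)/def2-SVP in the gas phase.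

I move to the saddle point itself, and I take the new carbon-carbon bond. The optimised structure has a C6-C7 distance of 2.33 Å at the transition state, then a C6-C7 distance of 1.54 Å at the product end of the path. The blind forecast of 2.20 Å for C6-C7 at the transition state was 0.13 Å too short, which counts as a hit. The oxygen end of the moving hydrogen is my next stop. The path has an O2-H2 distance of 0.98 Å at the reactant end of the path, then an O2-H2 distance of 1.67 Å at the transition state. The forecast of 1.20 Å for O2-H2 was 0.47 Å too short. The ring also holds an H2-N5 distance of 1.05 Å and a C6-C1 distance of 2.25 Å.

How far has each bond come? By bond order is meant the Wiberg bond order in the IAO basis, by charge the IAO charge, at B3LYP-D3(BJ)/def2-SVP. I check the charge on each partner. Partner A has taken up 0.17 e of charge at the transition state, and partner B has given up 0.17 e of charge at the transition state. The bonds that only change order are C1-O2 and C7-N5. In the calculation they stand at a C1-O2 bond order of 1.53 at the transition state and a C7-N5 bond order of 1.33. Now the carbon skeleton. C6-C7 stands at 34% of its change in bond order, and C6-C1 stands at 61% of its change in bond order. Now the moving hydrogen. H2-N5 stands at 82% of its change in bond order, and O2-H2 stands at 85% of its change in bond order. The four forming and breaking bonds have made 66% of their change in bond order on average. The blind forecast that the transition state would be central does not hold: the transition state is late.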